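`CC(C)(C)[C:9](=[O:4])[CH-:7][N+:6]#[C:8]C1CC1`

The one bond that has to be made is C8-O4, and no bond has to be broken outright, in the step drawn as `CC(C)(C)[C:9](=[O:4])[CH-:7][N+:6]#[C:8]C1CC1>>CC(C)(C)[c:9]1[o:4][c:8](C2CC2)[n:6][cH:7]1`. The step drawn here, read from left to right, is a ring closure of a C-acyl nitrile ylide to an oxazole.

Read the left side the way you read any drawing before planning a reaction. C9 is a carbonyl carbon: it carries the tert-butyl group, a double bond to O4 and a single bond to C7. C7 holds one hydrogen and the formal negative charge. N6 holds the formal positive charge and sits in a triple bond to C8, and C8 carries the cyclopropyl group. So the chain runs O4, C9, C7, N6, C8, and the new bond joins its two ends.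

On the right side the formal charges are gone. The product is a five-membered ring with the tert-butyl group and the cyclopropyl group on it. C9-O4 drops to a single bond, C7-C9 rises to a double bond, and C8-N6 is drawn triple on the left and double on the right.

Two things are open for anyone planning around this ring closure. How high is the barrier between the left side and the right? And how far does that number depend on the level of theory used?

The saddle point and the minima on both sides were optimised at B3LYP-D3(BJ)/def2-SVP, and every other level here is a single point on those structures. For the energies, what follows is electronic energy at B3LYP-D3(BJ)/def2-SVP in the gas phase, with each barrier counted from the reactant at its lowest located minimum, wherever nothing else is named.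

Start with the differences, and with the two levels that keep the name of the functional and change the basis set. Going from B3LYP-D3(BJ)/def2-SVP to B3LYP-D3(BJ)/6-31G(d)//B3LYP-D3(BJ)/def2-SVP, in electronic energy in the gas phase, moves the barrier, counted from the reactant at its lowest located minimum, by 0.3 kcal/mol: the two values count as about the same. In the same way, going from B3LYP-D3(BJ)/def2-SVP to B3LYP-D3(BJ)/def2-TZVP//B3LYP-D3(BJ)/def2-SVP, in electronic energy in the gas phase, moves the barrier, counted from the reactant at its lowest located minimum, by 0.5 kcal/mol: the two values count as about the same.

Then come two levels built on other functionals. Going from B3LYP-D3(BJ)/def2-SVP to PBE0-D3(BJ)/def2-TZVP//B3LYP-D3(BJ)/def2-SVP, in electronic energy in the gas phase, moves the barrier, counted from the reactant at its lowest located minimum, by 1.0 kcal/mol: the two values count as about the same. Lastly, going from B3LYP-D3(BJ)/def2-SVP to ωB97X-D/def2-SVP//B3LYP-D3(BJ)/def2-SVP, in electronic energy in the gas phase, moves the barrier, counted from the reactant at its lowest located minimum, by 0.4 kcal/mol: the two values count as about the same.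

With those shifts in hand, what are the barriers themselves? Keeping the structures of the saddle point and of the minima on both sides as B3LYP-D3(BJ)/def2-SVP gave them, the barrier in electronic energy above the reactant at its lowest located minimum in the gas phase is 2.1 kcal/mol at B3LYP-D3(BJ)/def2-SVP, 1.8 kcal/mol at B3LYP-D3(BJ)/6-31G(d), 1.6 kcal/mol at B3LYP-D3(BJ)/def2-TZVP, 1.1 kcal/mol at PBE0-D3(BJ)/def2-TZVP and 1.7 kcal/mol at ωB97X-D/def2-SVP.

Once the ring has closed, how far does the product lie from the reactant, level by level? The calculation puts the pair at a reaction energy of -39.2 kcal/mol at B3LYP-D3(BJ)/def2-SVP in the gas phase, in electronic energy, between the reactant and the product, each at its lowest located minimum. Next comes a reaction energy of -40.8 kcal/mol at B3LYP-D3(BJ)/6-31G(d)//B3LYP-D3(BJ)/def2-SVP in the gas phase, in electronic energy, between the reactant and the product, each at its lowest located minimum. Then comes a reaction energy of -37.6 kcal/mol at B3LYP-D3(BJ)/def2-TZVP//B3LYP-D3(BJ)/def2-SVP in the gas phase, in electronic energy, between the reactant and the product, each at its lowest located minimum. The fourth entry is a reaction energy of -45.0 kcal/mol at PBE0-D3(BJ)/def2-TZVP//B3LYP-D3(BJ)/def2-SVP in the gas phase, in electronic energy, between the reactant and the product, each at its lowest located minimum. The fifth is a reaction energy of -46.8 kcal/mol at ωB97X-D/def2-SVP//B3LYP-D3(BJ)/def2-SVP in the gas phase, in electronic energy, between the reactant and the product, each at its lowest located minimum.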